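The question is this: how high is the barrier of the step `CO[C:1]([CH+][C:9](C(C)(C)C)=[CH2:8])=[CH2:6]>>CO[C+:1]1C=[C:9](C(C)(C)C)[CH2:8][CH2:6]1`, and on what does that number depend?

C6-C8 is the bond that has to be made. C6-C1 drops to a single bond, and C9-C8 drops to a single bond. No bond breaks as drawn. The open chain of the reactant runs from C6 through C1 and a central carbon to C9 and on to C8, with C6 and C8 as its two methylene ends. C1 carries the methoxy group and C9 carries the tert-butyl group. The formal positive charge stands on the central carbon in the reactant and on C1 in the product, and the central carbon ends up doubly bonded to C9. Joining the two ends of the chain closes a ring. The product as drawn has a five-membered ring.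

As drawn, from left to right, this step is a 4 pi electrocyclic ring closure of a pentadienyl cation.

Two questions stay open from the structures alone. How high is the barrier, and from which starting point is it counted? How far does the number move when only the level of theory changes?

Throughout, energies are given in electronic energy at ωB97M-V/def2-TZVP//B3LYP-D3(BJ)/def2-SVP in the gas phase and a barrier is counted from the reactant at its lowest located minimum, unless something else is named. On this count the step faces a barrier that comes to 4.1 kcal/mol in electronic energy above the reactant at its lowest located minimum at ωB97M-V/def2-TZVP//B3LYP-D3(BJ)/def2-SVP in the gas phase.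

The path itself begins at a minimum at its reactant end, and this minimum is a separate starting point for the count. From this point the step shows a barrier that comes to 0.9 kcal/mol in electronic energy above the minimum at the reactant end of the path at ωB97M-V/def2-TZVP//B3LYP-D3(BJ)/def2-SVP in the gas phase.

Now the structures stay fixed and only the level of theory changes. Level after level on the same structures (the saddle point and the minima on both sides, from B3LYP-D3(BJ)/def2-SVP), the barrier in electronic energy above the reactant at its lowest located minimum in the gas phase reads 5.8 kcal/mol at B3LYP-D3(BJ)/def2-SVP, 5.2 kcal/mol at M06-2X/6-31G(d), 4.9 kcal/mol at ωB97X-D/6-311+G(d,p), 4.6 kcal/mol at ωB97X-D/def2-TZVP and 4.1 kcal/mol at ωB97M-V/def2-TZVP.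

Each of these values can also be set against the level on which the geometries were optimised. For the first comparison, in electronic energy in the gas phase, the change from B3LYP-D3(BJ)/def2-SVP to M06-2X/6-31G(d)//B3LYP-D3(BJ)/def2-SVP moves the barrier, counted from the reactant at its lowest located minimum, by 0.6 kcal/mol: the two values count as about the same. For the second, in electronic energy in the gas phase, the change from B3LYP-D3(BJ)/def2-SVP to ωB97X-D/6-311+G(d,p)//B3LYP-D3(BJ)/def2-SVP moves the barrier, counted from the reactant at its lowest located minimum, by 0.9 kcal/mol: the two values count as about the same. For the third, in electronic energy in the gas phase, the change from B3LYP-D3(BJ)/def2-SVP to ωB97X-D/def2-TZVP//B3LYP-D3(BJ)/def2-SVP lowers the barrier, counted from the reactant at its lowest located minimum, by 1.2 kcal/mol.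

Where does the step lead? The path ends with a -56.9 kcal/mol reaction energy in electronic energy between the minima at the two ends of the path at ωB97M-V/def2-TZVP//B3LYP-D3(BJ)/def2-SVP in the gas phase. The step also has a -52.4 kcal/mol reaction energy in electronic energy between the minima at the two ends of the path at B3LYP-D3(BJ)/def2-SVP in the gas phase.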